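`C(F)(F)Oc1c[cH:3][c:2]([c:10](c1)[F:6])-[n:1]1[c:7]([CH3:4])nc2c(NC(C3CC3)C3CC3)nc(C)[n:8][c:9]12`

We begin at the whiteboard with the groups flanking the bond N1-C2, which joins the five-membered ring of a fused bicycle to a six-membered aryl ring.

`C(F)(F)Oc1c[cH:3][c:2]([c:10](c1)[F:6])-[n:1]1[c:7]([CH3:4])nc2c(NC(C3CC3)C3CC3)nc(C)[n:8][c:9]12`

Of the four atoms beside the axis, C9 belongs to a fused ring, C7 bears a methyl group, C3 bears a hydrogen and C10 bears a fluorine. What happens here is a turn around the bond between two aromatic rings, through the flat form. Picture the fused rings held still on the board while the aryl ring swings past them. Behind the energies and coordinates stands OrbMol v2 (a neural network potential).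

The forecaster, working from the drawing alone, noted that the moving bond joined a five-membered ring to a six-membered one, and that the wider outer angles of the five-membered ring splayed its neighbours away from the aryl ring, leaving the flat form less crowded than in a true biaryl. On one edge, the forecaster took the methyl on C7 against C3 and its small hydrogen H3 as the main contact, only partly relieved by rotation of the methyl and outward bending of the bonds. On the other edge, F6 faced the ring-fusion carbon C9 and, just beyond it, the lone pair of N8, which offered little bulk but added an electrostatic repulsion instead of any attraction. Flattening regained some conjugation between the electron-poor fused system and the aryl ring, but the forecaster judged that gain small. Adding the two edges and taking off a little for conjugation and in-plane bending, the forecaster settled on a moderate barrier. For the start, the forecaster reasoned that the methyl and the ortho fluorine held the rings far from coplanar, while weak conjugation kept them slightly short of perpendicular.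

Now we turn to the calculation. Gas-phase electronic energy is meant, counted from the starting form. The passage costs a 19.4 kcal/mol barrier. One initial conformer stands behind the barrier. The end lies at 0.2 kcal/mol against the start, which counts as level.

We follow the geometry along the path. At the saddle point C7 faces C3 and C9 faces C10. The torsion angle C7-N1-C2-C10 measures 180° at the saddle point. In the form it leaves the twist about N1-C2 is about 70°, at the transition state 0°, in the form it reaches about 70°. We then write up the contacts on both edges. On the edge where C7 faces C3, the closest contact at the saddle point is H4···H3 at 1.92 Å. Where C9 passes C10, the nearest approach is N8···F6 at 2.48 Å. Last, we check the frame around the moving bond. In the form it leaves the angle C7-N1-C2 is 128°, at the transition state 126°, in the form it reaches 128°. N1-C2 measures 1.44 Å in the transition state, against 1.42 Å in the form it leaves and 1.42 Å in the form it reaches. The potential approximates ωB97M-V/def2-TZVPD.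

We set the forecast beside these numbers and write down both verdicts. For the barrier the guess was 6.5 kcal/mol, 12.9 kcal/mol too low. For the twist at the start the guess, 70°, equals what was computed. The passage with C7 facing C10 was not computed.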